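`C/[CH:9]=[N+:3](/[O-:2])[CH:7](C)C`

C7-O2 has to be made and C7-N3 has to be broken in `C/[CH:9]=[N+:3](/[O-:2])[CH:7](C)C>>C/[CH:9]=[N:3]/[O:2][CH:7](C)C`. The bonds that change in this step: a carbon-oxygen bond forms and a carbon-nitrogen bond breaks; the members of its class, steps that start from one molecule, drawn from a public data set and recomputed here, share this pattern. The sorting looks at the changing bonds and at which of them share an atom, at nothing beyond in the molecule; the members hold up to 10 non-hydrogen atoms.

What are you looking at on the left? It is a nitrone: N3 has three neighbours, C9, O2 and C7, and carries a formal positive charge, while O2 is bound to N3 alone and carries a formal negative charge. Now look at the carbon that has to shift. C7 is a secondary carbon: it bears two methyl groups and one hydrogen, and its fourth bond runs to N3. What lies on the other side of the nitrogen? C9 is joined to N3 by a double bond, and it bears one methyl group and one hydrogen. You can see that C7, N3 and O2 form a chain in the reactant, and the new bond joins the two ends of that chain. Where does the isopropyl group end up? It ends up on oxygen. In the product, an oxime ether, O2 links C7 to N3, N3 has two neighbours, and the formal charges are gone.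

Gas phase, electronic energies, barriers from the minimum at the reactant end of the path; the geometries come from B3LYP-D3(BJ)/def2-SVP. -1.0 kcal/mol: by so much this step's barrier moves from B3LYP-D3(BJ)/def2-SVP, 62.0 kcal/mol, to ωB97M-V/def2-TZVP, 61.0 kcal/mol. Among the 145 steps of its class computed alike the median move is +0.6 kcal/mol; between -2.4 kcal/mol and +2.8 kcal/mol lie eight of ten: this step lies inside that span. The class's median move, +0.6 kcal/mol, is smaller than the allowance, so it is the allowance that counts; take the barrier at B3LYP-D3(BJ)/def2-SVP of a next step computed alike and add the median of its class; the barrier at ωB97M-V/def2-TZVP should lie within 3.0 kcal/mol of that: of the steps counted, eight of ten or more bear that out. This step's own barriers, 62.0 kcal/mol at B3LYP-D3(BJ)/def2-SVP and 61.0 kcal/mol at ωB97M-V/def2-TZVP, differ by 1.0 kcal/mol; with the median added the sum reads 62.6 kcal/mol and misses by 1.6 kcal/mol: within the allowance; for this one step adding the median widens the miss. This step is itself among the 145 steps counted.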